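What can be read off the drawing before any number is trusted? The step as drawn is `CC1=CC2=C(Cc3c(O)cc(C)oc3=O)C(=O)[C@](C)(O)[C@@H]([OH:5])C2=CO1.Cn1cc[n+:2]([C:4](C)=O)c1.CC(=O)[O-:3]>>CC1=CC2=C(Cc3c(O)cc(C)oc3=O)C(=O)[C@](C)(O)[C@@H]([O:5][C:4](C)=O)C2=CO1.CC(=O)[OH:3].Cn1cc[n:2]c1`. The drawing shows an acyl transfer from an acyl imidazolium ion to an alcohol, with a carboxylate taking the proton.

O5 is a hydroxyl oxygen on a ring carbon that bears one hydrogen. One neighbouring ring carbon carries a methyl group and a second hydroxyl group, and the other belongs to a carbon-carbon double bond. C4 is the carbonyl carbon of the acetyl group and bears a methyl group. It is bonded to N2 of the methylimidazolium ring, which carries the formal positive charge. O3 is an acetate oxygen with the formal negative charge. O5-C4 forms and H5-O3 forms, while C4-N2 breaks and O5-H5 breaks.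

What could be said from this alone? The forecaster had the drawings, the changing bonds, the method and what was asked, and no number. The forecaster reasoned that the charged ring would make C4 very electrophilic. The forecaster thought C4-N2 long and weak for an acyl-nitrogen link. The forecaster judged the neutral leaving group excellent. The forecaster expected a strongly downhill step with the charges annihilated and an ester formed. The reactant ions should lie tightly bound as an ion pair, and the forecaster reasoned that this binding would be partly given up. The forecaster judged the barrier from that balance. The forecaster argued that O5 could attack effectively only with alkoxide character. H5 should then be substantially transferred, with the proton slightly closer to O3 than to O5. The forecaster expected C4 to pyramidalise with O5 bonding to it. C4-N2 should be stretched from its length in the reactant, with loss of the leaving group behind addition.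

What do the geometries say? Of the bonds that must break, the computation yields C4-N2 at 1.44 Å in the path's first minimum and O5-H5 at 1.03 Å at the path's reactant end. And at the saddle point? The computed structure has O5-C4 of length 1.77 Å and H5-O3 at 1.03 Å and C4-N2 at 1.55 Å and O5-H5 at 1.53 Å at the saddle point. Take the proton. The forecast of 1.15 Å for H5-O3 was 0.12 Å too long. The forecast of 1.62 Å for C4-N2 came out 0.07 Å too long. For comparison, the bonds that form have an O5-C4 distance of 1.35 Å at the path's end and H5-O3 at 1.02 Å in the path's last minimum.

Lengths are one measure; what does a second one say? The Wiberg bond orders come from GFN2-xTB. Around C4, the calculation yields an O5-C4 bond order of 0.51 at the saddle point and a C4-N2 bond order of 0.77. Around the proton, the same structure carries an H5-O3 bond order of 0.71 and an O5-H5 bond order of 0.13.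

How high is the climb? Barriers count from the minimum on the reactant side, in gas-phase electronic energy; in that minimum the molecules form a single complex. Behind the geometries and energies stands a neural network potential named OrbMol v2. The potential was built to copy ωB97M-V/def2-TZVPD. The electronic energies were corrected by a small network trained on like steps at the potential's target DFT level. The step has a 12.1 kcal/mol barrier. The blind guess of 12.0 kcal/mol for the barrier ended up 0.1 kcal/mol too low. And where does the step finish? The computed products stand at an energy of reaction of -18.8 kcal/mol between the two end minima, where the products stay together as one complex. Just one starting conformer and arrangement of the partners was followed. Zero-point energy is not part of the electronic energies, while a hydrogen moves in this step. The drawing leaves out a hydrogen bond from the former H5 to N2, present at the end. The path ends with the imidazole off the carbon, and a shallow adduct in between cannot be ruled out at the reference level.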